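`CC(C)[CH:9]=[O+:1][BH3-:7]`

What is the barrier of the step below, and which number does the word barrier stand for?

Carbon C9 carries an isopropyl group and one hydrogen and is double-bonded to O1, which bears a formal positive charge. O1 is also bonded to B7, which bears a formal negative charge and three hydrogens, one of them H7. The step as drawn is `CC(C)[CH:9]=[O+:1][BH3-:7]>>CC(C)[CH2:9][O:1][BH2:7]`. As drawn, from left to right, this step is a hydride shift from boron to carbon in the Lewis adduct of a borane and a carbonyl compound. Read from left to right, H7 leaves B7 and ends on C9. The B7-H7 bond breaks, the H7-C9 bond forms, and C9-O1 drops to a single bond. The formal charges are gone in the product.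

How high is the saddle point on the way from the reactant to the product? And what becomes of that figure when the kind of energy changes?

For the answer, what follows is electronic energy at ωB97M-V/def2-TZVP on geometries from B3LYP-D3(BJ)/def2-SVP in the gas phase wherever nothing else is named, with each barrier counted from the reactant at its lowest located minimum. The reactant faces a 14.5 kcal/mol barrier in electronic energy above the reactant at its lowest located minimum at ωB97M-V/def2-TZVP//B3LYP-D3(BJ)/def2-SVP in the gas phase.

Zero-point energy comes next, and the calculation places the saddle point at a 13.6 kcal/mol barrier in electronic energy with zero-point energy above the reactant at its lowest located minimum at ωB97M-V/def2-TZVP//B3LYP-D3(BJ)/def2-SVP in the gas phase. Going from electronic energy to electronic energy with zero-point energy at B3LYP-D3(BJ)/def2-SVP in the gas phase moves the barrier, counted from the reactant at its lowest located minimum, by 0.9 kcal/mol, which counts as about the same.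

The enthalpy of activation is the difference in enthalpy between the saddle point and the reactant, the heat needed at constant pressure to reach the saddle point, with vibrational and thermal energy counted in. The enthalpy scale carries a 13.3 kcal/mol barrier in enthalpy above the reactant at its lowest located minimum at ωB97M-V/def2-TZVP//B3LYP-D3(BJ)/def2-SVP in the gas phase. Going from electronic energy to enthalpy at B3LYP-D3(BJ)/def2-SVP in the gas phase lowers the barrier, counted from the reactant at its lowest located minimum, by 1.2 kcal/mol.

For the harmonic treatment, the step has a 13.6 kcal/mol barrier in free energy (harmonic, 1 atm) above the reactant at its lowest located minimum at ωB97M-V/def2-TZVP//B3LYP-D3(BJ)/def2-SVP in the gas phase. With the low modes handled after Grimme, the figure becomes a 13.8 kcal/mol barrier in free energy (low modes after Grimme, 1 atm) above the reactant at its lowest located minimum at ωB97M-V/def2-TZVP//B3LYP-D3(BJ)/def2-SVP in the gas phase.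

The standard state is the last choice on this route. The harmonic treatment at the other standard state comes to a 13.6 kcal/mol barrier in free energy (harmonic, 1 M) above the reactant at its lowest located minimum at ωB97M-V/def2-TZVP//B3LYP-D3(BJ)/def2-SVP in the gas phase. The Grimme treatment there comes to a 13.8 kcal/mol barrier in free energy (low modes after Grimme, 1 M) above the reactant at its lowest located minimum at ωB97M-V/def2-TZVP//B3LYP-D3(BJ)/def2-SVP in the gas phase.

The step ends with a -38.2 kcal/mol reaction energy in electronic energy between the minima at the two ends of the path at ωB97M-V/def2-TZVP//B3LYP-D3(BJ)/def2-SVP in the gas phase. Another calculation returns a -38.1 kcal/mol reaction energy in electronic energy between the minima at the two ends of the path at B3LYP-D3(BJ)/def2-SVP in the gas phase.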